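`C[Si](C)(C)[C@H:5]1[CH:3]=[CH:2][O:6]1>>C[Si](C)(C)/[CH:5]=[CH:3]/[CH:2]=[O:6]`

`Clc1cccc([C@H:5]2[CH:3]=[CH:2][O:6]2)c1>>Clc1cccc(/[CH:5]=[CH:3]/[CH:2]=[O:6])c1`

Read from left to right, both reactions drawn here are of one class: each is a four-electron ring opening of a 2H-oxete.

Same in both: the core, a four-membered ring of one oxygen and three carbons with one double bond in it. Going round by labels, O6 is joined to C2, C2 is double-bonded to C3, C3 is joined to C5, and C5 is bonded back to O6. C5 is the one saturated ring carbon, carrying a hydrogen and the substituent. One bond breaks in both reactions: O6-C5, which opens the ring. No new bond joins atoms that were apart. In the same step O6-C2 rises to a double bond, C3-C5 rises to a double bond, and C2-C3 drops to a single bond.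

The one change is the group on C5. In the trimethylsilyl member it is a silicon carrying three methyl groups, with the silicon bonded straight to C5. In the 3-chlorophenyl member it is a benzene ring bonded to C5 through one ring carbon, with the chlorine meta to that link. Either way the group sits directly on a reacting atom, the carbon that gives up its bond to O6.

Each product is an open-chain unsaturated aldehyde: C2 is the aldehyde carbon, O6 its oxygen, and the double bond C3-C5 is drawn trans, with the group at the end of the chain on C5.

Which barrier is the lower is said only for gaps over 1.0 kcal/mol; every barrier below is an electronic energy in the gas phase; both members' barriers are counted from the reactant at its lowest located minimum; one set of geometries, from B3LYP-D3(BJ)/def2-SVP, serves both levels.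

For the trimethylsilyl member the barrier at B3LYP/def2-SVP is 25.5 kcal/mol, for the 3-chlorophenyl member it is 17.2 kcal/mol; between the two lies a gap of 8.3 kcal/mol, the 3-chlorophenyl member being the lower.

At B3LYP-D3(BJ)/def2-SVP the calculation gives 25.4 kcal/mol for the trimethylsilyl member and 17.1 kcal/mol for the 3-chlorophenyl member; the gap is 8.3 kcal/mol, and the lower barrier is the 3-chlorophenyl member's.

Set against B3LYP/def2-SVP, B3LYP-D3(BJ)/def2-SVP moves the trimethylsilyl member's barrier by -0.1 kcal/mol and the 3-chlorophenyl member's by -0.1 kcal/mol: taken as the 3-chlorophenyl member's barrier less the trimethylsilyl member's, the gap is -8.3 kcal/mol before the change and after, no move to the tenth.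

Over 368 counted pairs, made of 264 reactions of this class, the sizes of the moves have these medians: 0.5 kcal/mol for a barrier, 0.2 kcal/mol for a gap; for eight of ten gaps the move is 0.4 kcal/mol or less; 294 of the pairs have a gap that is called at B3LYP/def2-SVP: at B3LYP-D3(BJ)/def2-SVP the order is kept in 290 of these, turned round in none and too close to call in 4; the count holds this pair too.

As for a further pair of this class, the estimate of the gap at B3LYP-D3(BJ)/def2-SVP is the gap at B3LYP/def2-SVP, to within 0.4 kcal/mol in eight cases of ten; against a gap's 0.2 kcal/mol, a barrier's own median move is 0.5 kcal/mol: twice as much or more; what is counted is how the change of level carries through a pair, not the error of either level.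

For this pair the gap's move is 0.0 kcal/mol: within the 0.4 kcal/mol of eight in ten; the 3-chlorophenyl member has the lower barrier at B3LYP/def2-SVP and at B3LYP-D3(BJ)/def2-SVP alike: the order holds.

How often such an estimate holds was counted on some computed cases of the class; for further cases it may hold less often.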